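The question is what happens to each bond in `Fc1c(F)c(F)c(C[C:9]#[CH:7])c(F)c1F.Cl[B:5](Cl)[Cl:3]>>Fc1c(F)c(F)c(C/[C:9](=[CH:7]/[Cl:3])[B:5](Cl)Cl)c(F)c1F`, and how high the barrier of this step is.

Partner A is `[CH:7]#[C:9]Cc1c(F)c(F)c(F)c(F)c1F`, which bears C7 and C9, and partner B is `Cl[B:5](Cl)[Cl:3]`, which bears Cl3 and B5. C7 and C9 are the two alkyne carbons. C7 is the end carbon and carries the hydrogen. C9 carries a methylene group, and that group links it to a ring bearing five fluorine atoms. B5 has three chlorine atoms, and Cl3 is the one that moves; the other two stay on boron.

As drawn, from left to right, this step is a haloboration of an alkyne, boron and the halogen adding to one side over four centres. The drawing therefore asks for two new bonds, C9-B5 and C7-Cl3, and one bond that breaks, B5-Cl3. C9-C7 is drawn triple on the left and double on the right. Three questions are open. How far has each bond come at the transition state? Does boron reach C9 and chlorine reach C7 in the same measure? Which partner gives up electrons on the way?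

Here, by bond order is meant the Wiberg bond order in the IAO basis, by charge the IAO charge, at B3LYP-D3(BJ)/def2-SVP. The optimised transition state has 1.71 Å for C9-B5 and 2.45 Å for C7-Cl3 and 1.93 Å for B5-Cl3 at the transition state. The two new bonds finish with C9-B5 measuring 1.56 Å at the product end of the path and C7-Cl3 measuring 1.75 Å. The bond that breaks starts from B5-Cl3 measuring 1.75 Å at the reactant end of the path.

In terms of bond order, C9-B5 has made 67% of its change in bond order at the transition state, and C7-Cl3 has made 24% of its change in bond order. For the bond that breaks, B5-Cl3 has made 33% of its change in bond order. The sequence comes next: along the path C7-Cl3 lags behind C9-B5, and along the path B5-Cl3 lags behind C9-B5. Along the path C7-Cl3 and B5-Cl3 change together. Along the path the bonds change in one stage.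

Where between reactant and product does this structure lie? On average the three forming and breaking bonds stand at 41% of their change in bond order at the transition state, and the saddle point is central.

Now the electrons. Partner A has given up 0.32 e of charge at the transition state, and partner B has taken up 0.32 e of charge at the transition state. The end carbon of the alkyne carries -0.22 e on C7 at the reactant end of the path and 0.03 e on C7 at the transition state.

That leaves the energies, for the climb and for the end of the step. The setting, unless another is named: electronic energy with zero-point energy, M06-2X/def2-TZVP//B3LYP-D3(BJ)/def2-SVP, the gas phase, with a barrier measured from the separated molecules. The calculation gives a 21.1 kcal/mol barrier at M06-2X/def2-TZVP//B3LYP-D3(BJ)/def2-SVP in the gas phase, in electronic energy with zero-point energy, above the separated molecules. For the step from start to finish it gives a reaction energy of -13.4 kcal/mol at M06-2X/def2-TZVP//B3LYP-D3(BJ)/def2-SVP in the gas phase, in electronic energy with zero-point energy, between the separate, relaxed molecules of the two sides.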